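Two bonds to make in `O=c1o[cH:4][cH:5][cH:2][cH:1]1.CC[C:9](C=O)=[CH2:8]>>CC[C@:9]1(C=O)[C@@H:4]2OC(=O)[C@@H:1]([CH:2]=[CH:5]2)[CH2:8]1`: C1-C8 and C4-C9. No bond has to break outright. Among the bonds that get reshuffled, C8-C9 drops to a single bond, C1-C2 and C5-C4 drop to single bonds, and C2-C5 rises to a double bond. The step drawn here, read from left to right, is a Diels-Alder reaction of a 2-pyrone with an alkene.

Reading the partners: in the pyrone `O=c1[cH:1][cH:2][cH:5][cH:4]o1`, C4 is the ring carbon bonded to the ring oxygen, and C1 is the ring carbon bonded to the carbonyl carbon. In the alkene `[CH2:8]=[C:9](C=O)CC`, C8 is the methylene end, and C9 carries the ethyl group and the formyl group. The product `CC[C@@:9]1(C=O)[CH2:8][C@@H:1]2[CH:2]=[CH:5][C@H:4]1OC2=O` has a six-membered carbon ring running through C1, C2, C5, C4, C9 and C8, with the ester bridge spanning C1 and C4.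

The saddle point and the minima on both sides were optimised at B3LYP-D3(BJ)/def2-SVP, and the saddle point is s-cis: the oxygen of the non-reacting carbonyl group on C9 lies on the same side of its bond to C9 as the double bond C8-C9. Every other level is a single point on those structures. So, for my later self: how high is the barrier at the optimisation level, what does each single point give, and how far does each one stand from the optimisation level?

The level is B3LYP-D3(BJ)/def2-SVP in the gas phase and the energies are given in electronic energy, unless something else is named; a barrier is counted from the separated molecules. The optimisation level itself yields a barrier of 14.0 kcal/mol in electronic energy above the separated molecules at B3LYP-D3(BJ)/def2-SVP in the gas phase. Now the single points. Taking the dispersion term away leaves a barrier of 25.2 kcal/mol in electronic energy above the separated molecules at B3LYP/def2-SVP//B3LYP-D3(BJ)/def2-SVP in the gas phase. Swapping the basis set brings a barrier of 18.5 kcal/mol in electronic energy above the separated molecules at B3LYP-D3(BJ)/def2-TZVP//B3LYP-D3(BJ)/def2-SVP in the gas phase. Swapping the density functional on top of that, the calculation arrives at a barrier of 14.6 kcal/mol in electronic energy above the separated molecules at PBE0-D3(BJ)/def2-TZVP//B3LYP-D3(BJ)/def2-SVP in the gas phase. Back on the original basis set, yet another functional brings a barrier of 16.9 kcal/mol in electronic energy above the separated molecules at ωB97X-D/def2-SVP//B3LYP-D3(BJ)/def2-SVP in the gas phase.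

Next, the far end of the path, with product and reactants apart. The optimisation level has a -20.6 kcal/mol reaction energy in electronic energy between the separate, relaxed molecules of the two sides at B3LYP-D3(BJ)/def2-SVP in the gas phase. In the same order as the barriers, the single points start with a -10.0 kcal/mol reaction energy in electronic energy between the separate, relaxed molecules of the two sides at B3LYP/def2-SVP//B3LYP-D3(BJ)/def2-SVP in the gas phase. After it comes a -13.8 kcal/mol reaction energy in electronic energy between the separate, relaxed molecules of the two sides at B3LYP-D3(BJ)/def2-TZVP//B3LYP-D3(BJ)/def2-SVP in the gas phase. The next entry is a -25.4 kcal/mol reaction energy in electronic energy between the separate, relaxed molecules of the two sides at PBE0-D3(BJ)/def2-TZVP//B3LYP-D3(BJ)/def2-SVP in the gas phase. The series closes on a -29.0 kcal/mol reaction energy in electronic energy between the separate, relaxed molecules of the two sides at ωB97X-D/def2-SVP//B3LYP-D3(BJ)/def2-SVP in the gas phase.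

Now the shifts of the barrier, level by level. For the dispersion term, at B3LYP-D3(BJ)/def2-SVP, in electronic energy, the D3(BJ) dispersion term lowers the barrier, counted from the separated molecules, by 11.2 kcal/mol. Turning to the basis set, with B3LYP-D3(BJ)/def2-SVP as the reference, B3LYP-D3(BJ)/def2-TZVP//B3LYP-D3(BJ)/def2-SVP gives a barrier, counted from the separated molecules, that is 4.5 kcal/mol higher, in electronic energy in the gas phase. For the next single point, with B3LYP-D3(BJ)/def2-SVP as the reference, PBE0-D3(BJ)/def2-TZVP//B3LYP-D3(BJ)/def2-SVP moves the barrier, counted from the separated molecules, by no more than 0.6 kcal/mol, which counts as about the same, in electronic energy in the gas phase. And for the remaining one, with B3LYP-D3(BJ)/def2-SVP as the reference, ωB97X-D/def2-SVP//B3LYP-D3(BJ)/def2-SVP gives a barrier, counted from the separated molecules, that is 2.9 kcal/mol higher, in electronic energy in the gas phase.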